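Today you get two fragmentations, and we begin with the bonds. Look at `N#C[C@@H:11]([NH2:7])[CH2:10]CO>>OC[CH3:10].[N-]=C=[C+:11][NH2:7]`. Three bonds on this drawing form or break. C11-C10 breaks. C11-H11 breaks. C10-H11 forms. Read them in one breath: H11 leaves C11 and lands on C10, and the carbon-carbon link between these two atoms is given up. Now look at `O/N=[CH:5]\[C:12](=[O:2])[OH:3]>>[O+:2]#[C-:12].O/N=[CH:5]\[OH:3]`. Again there are three bonds to name. C12-C5 breaks, C12-O3 breaks, and C5-O3 forms. Here the traveller is an oxygen: O3 leaves C12 and lands on C5, and the link between the two carbons is given up.

What is the molecule of the first reaction? It is `N#C[C@@H:11]([NH2:7])[CH2:10]CO`, a chain of four carbons with a cyano group at one end and a hydroxyl group at the other. C11 is the carbon next to the cyano nitrogen's carbon, and it carries four different partners: the cyano carbon, H11, the amino nitrogen N7 and the methylene carbon C10. C10 is joined on its other side to a second methylene group, and that one bears the hydroxyl group. Call the molecule the amino nitrile. Count its bonds to hydrogen: one on C11, two on N7, two on C10, two on the other methylene group and one on the hydroxyl oxygen, eight in all.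

At the end there are two molecules. One is ethanol, `OC[CH3:10]`: C10 has turned from a methylene group into a methyl group, and H11 is its third hydrogen. The other is `[N-]=C=[C+:11][NH2:7]`. In it C11 keeps the amino nitrogen N7 and the former cyano carbon, two partners where there were four. The drawing gives C11 a positive formal charge and a double bond to the next carbon, then another double bond from that carbon to the terminal nitrogen, which has a negative formal charge. The triple bond of the cyano group is gone from the drawing. The link from N7 to C11 is drawn single on both sides of the arrow. At the saddle point C11, C10 and H11 make a ring of three, and N7 lies outside it.

The second reaction starts from `O/N=[CH:5]\[C:12](=[O:2])[OH:3]`. A carboxylic acid group sits directly on the carbon of an oxime. C5 is that oxime carbon; it bears one hydrogen, a double bond to nitrogen, and C12. The nitrogen carries a hydroxyl group of its own. C12 is the acid carbon, with O2 doubly bonded to it and O3 in the acid's hydroxyl group. Call this one the acid. Its bonds to hydrogen are one on C5, one on O3 and one on the oxime oxygen, three in all.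

Two molecules come out here too. One is carbon monoxide, `[O+:2]#[C-:12]`, made of C12 and O2 and drawn with a triple bond, a negative formal charge on carbon and a positive one on oxygen. The other is `O/N=[CH:5]\[OH:3]`: the oxime unit is intact, and C5 now holds the hydroxyl oxygen O3 where C12 used to be. O3 takes its hydrogen along. At the saddle point C5, C12 and O3 make a ring of three, and O2 lies outside it.

You can now read the likenesses off the drawings. Each molecule gives up one carbon-carbon bond, and in each an atom moves across that very bond from one carbon to its neighbour. Each has a labelled atom, a heteroatom, beside the ring of three. Each ends with one fragment that is drawn with formal charges. The unlikenesses are many. One traveller is a bare hydrogen, the other an oxygen with a hydrogen on it. One molecule has a cyano group, an amino group and two saturated methylene carbons; the other has an acid group, an oxime and no saturated carbon at all. Put the two lists of bonds next to each other: in the first reaction a hydrogen is among the atoms whose bonds form or break, in the second reaction none is; both start from one molecule and end as more than one.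

All barriers here stand at ωB97M-V/def2-TZVP on geometries from B3LYP-D3(BJ)/def2-SVP in the gas phase; each barrier is counted from the minimum at the reactant end of the path. Temperature 298.15 K; zero-point and thermal terms from a frequency calculation at B3LYP-D3(BJ)/def2-SVP. From electronic energy to free energy, the first reaction's barrier in kcal/mol reads 77.5 (electronic energy), 72.4 (zero-point energy added), 72.8 (enthalpy), 71.5 (free energy, harmonic, 1 atm), 71.8 (free energy, low modes after Grimme, 1 M). For the second reaction, in kcal/mol: 78.0 in electronic energy, 74.5 with zero-point energy, 74.8 as an enthalpy, 74.6 as a free energy (harmonic, 1 atm), 74.3 as a free energy (low modes after Grimme, 1 M). Moving the standard state from 1 atm to 1 M leaves both free-energy barriers as they are: in each reaction one species goes in and one saddle point comes out. The low modes' treatment after Grimme moves the first reaction's barrier by +0.3 and the second's by -0.3 kcal/mol in the last step, apart from the standard state.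

Now take the hydrogen shift and the hydroxyl shift in turn: zero-point energy shifts the first reaction's barrier by -5.1 and the second reaction's by -3.5 kcal/mol; 1.6 kcal/mol lies between the two steps, and the lower one is the first reaction's. Count the bonds to hydrogen off the drawings once again, and in the computed spectra the first reaction has eight modes above 2,500 cm-1 in the reactant and seven at the saddle point; the second has three and three; in both the first count equals the number of bonds to hydrogen atoms; the first reaction has one such mode fewer at its saddle point and one bond to hydrogen that breaks, C11-H11; the second reaction has none fewer and none that breaks. For the amino nitrile the bond to keep in view is C11-H11, the one that breaks; the first reaction's zero-point step has -4.2 from the modes above 2,500 cm-1 and -0.9 kcal/mol from all other modes together, the second's +0.1 and -3.6 kcal/mol: the part of the modes above 2,500 cm-1 is the lower in the first reaction, by 4.3 kcal/mol. In our pair of a hydrogen shift and a hydroxyl shift, the zero-point step is the lower where a hydrogen is among the atoms whose bonds form or break, as in 78 of 100 pairs of this kind. In the first reaction the bond to hydrogen that is being broken has lost its stiff stretch at the saddle point: that motion has become the way over the barrier; half a quantum of a stretch near 3,000 cm-1, some 4 kcal/mol, is no longer there to be paid. Turn to the amino nitrile, whose hydrogen goes from one carbon to the next: among the 830 reactions from one molecule, where a hydrogen goes from carbon to carbon, the zero-point step has a median of -3.7 and its first and last tenth at -5.2 and -2.7 kcal/mol: the first reaction's, -5.1 kcal/mol, lies between these two tenths. And the acid, with its ring of three and its three bonds to hydrogen all kept? Among the 665 reactions from one molecule with no hydrogen among the atoms whose bonds form or break, whose changing bonds close a ring of three, the zero-point step has a median of -1.8 and its first and last tenth at -2.6 and -1.0 kcal/mol: the second reaction's, -3.5 kcal/mol, lies below the first. Back to both fragmentations, each from one molecule: in electronic energy the two barriers lie within 1.0 kcal/mol of each other; in free energy (low modes after Grimme, 1 M) the second reaction's is the higher by 2.5 kcal/mol.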